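Two nitrones, `[CH2:3]=[N+:4]([O-:6])CC` with an ethyl group on N4 and `[CH2:3]=[N+:4]([O-:6])CC(=O)OC` with a (methoxycarbonyl)methyl group on N4, each meet the same alkyne, `[CH:7]#[C:9]OC`, which has a methoxy group on C9. The group on N4 is the one change. In the second member the ester sits one methylene away from N4. N4 takes no new bond itself, but it stands next to both C3 and O6, and those two atoms do. C3 joins C9 and O6 joins C7, so C3-C9 and O6-C7 form and close a ring of five atoms: N4, C3, C9, C7 and O6. C3-N4 drops to a single bond and C9-C7 drops to a double bond.

The forecaster reasoned that the methoxy group would push electrons into the triple bond, so the filled orbital of the alkyne would meet the empty orbital of the nitrone. It reasoned that the ethyl group would leave the nitrone relatively rich in electrons, which would be the wrong direction for such an alkyne. The forecaster expected the ester to drain density from N4 by induction across the methylene, and C3 and O6 should give up some of it too. That pull should make the nitrone a better acceptor. The forecaster concluded that the (methoxycarbonyl)methyl member would have the lower barrier, and that the saturated link would limit the gap.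

Energies are given in electronic energy at ωB97M-V/def2-TZVP//B3LYP-D3(BJ)/def2-SVP in the gas phase, unless something else is named, and a barrier is counted from the separated molecules. The blind forecast that the (methoxycarbonyl)methyl member would have the lower barrier holds: the barrier in electronic energy above the separated molecules at ωB97M-V/def2-TZVP//B3LYP-D3(BJ)/def2-SVP in the gas phase for the ethyl member, 14.1 kcal/mol, is higher than that for the (methoxycarbonyl)methyl member, 12.2 kcal/mol. As to the size of the gap, the blind forecast of 1.5 kcal/mol for the gap by which the (methoxycarbonyl)methyl member would lie below the other, both barriers taken in electronic energy above the separated molecules at ωB97M-V/def2-TZVP//B3LYP-D3(BJ)/def2-SVP in the gas phase, came out 0.4 kcal/mol too small, which counts as a hit. Read from one member to the other, the barrier in electronic energy above the separated molecules at ωB97M-V/def2-TZVP//B3LYP-D3(BJ)/def2-SVP in the gas phase of the (methoxycarbonyl)methyl member lies 1.9 kcal/mol below that of the ethyl member.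

Now the transition state of each member, one bond at a time. Bond orders are Wiberg bond orders in the IAO basis and charges are IAO charges, at B3LYP-D3(BJ)/def2-SVP. The group stands on N4. The bonds to ask about are C3-C9 and O6-C7, one on each neighbour of N4. Then come the charges on the four atoms they join. The two members are about the same in the share of its change in bond order that C3-C9 has made, the share of its change in bond order that O6-C7 has made, the charge on C3, the charge on O6, the charge on C9 and the charge on C7, all at the transition state. For the place of the saddle point on the path, the transition state is early in both members. For the products, the reaction energy in electronic energy between the separate, relaxed molecules of the two sides at ωB97M-V/def2-TZVP//B3LYP-D3(BJ)/def2-SVP in the gas phase for the (methoxycarbonyl)methyl member, -57.2 kcal/mol, is lower than that for the ethyl member, -54.6 kcal/mol. For the geometry's own level, the barrier in electronic energy above the separated molecules at B3LYP-D3(BJ)/def2-SVP in the gas phase for the ethyl member, 8.9 kcal/mol, is higher than that for the (methoxycarbonyl)methyl member, 6.9 kcal/mol.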